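`[H]/N=[C:6](/C)[C@H:8](C)[CH2:1][OH:5]`

The ring of atoms in which the bonds change, four reacting atoms at the saddle point, is made up of C6, C8, C1 and O5 of the reaction `[H]/N=[C:6](/C)[C@H:8](C)[CH2:1][OH:5]>>C[CH:8]=[CH2:1].[H]/N=[C:6](/C)[OH:5]`. In this step, as in every member of its class, a carbon-oxygen bond forms, a carbon-carbon bond breaks, a carbon-oxygen bond breaks and a carbon-carbon single bond becomes a double bond; the members are steps that start from one molecule, all from two public data sets and recomputed here. In the steps of one class the same bonds change and the same ones share an atom; the members have at most 10 non-hydrogen atoms.

The reactant `[H]/N=[C:6](/C)[C@H:8](C)[CH2:1][OH:5]` is an open-chain molecule with an imine group and a primary alcohol group. C6 is the imine carbon: it bears a double bond to a nitrogen that carries one hydrogen, as well as a methyl group and C8. C8 is the stereocentre; it bears one hydrogen, a methyl group, C6 and C1. C1 is a methylene carbon, and it joins C8 to the hydroxyl oxygen O5. In the reactant, O5 and C6 stand three bonds apart along the chain, through C1 and C8. The C6-O5 bond forms between these two atoms. The C8-C6 bond breaks, which cuts the chain between the imine carbon and the stereocentre. The C1-O5 bond breaks as well, which parts the hydroxyl oxygen from the methylene carbon. The C8-C1 bond rises to a double bond. Two molecules result. One is propene, `C[CH:8]=[CH2:1]`, with its new double bond between C8 and C1; C8 is no longer a stereocentre. The other is ethanimidic acid, `[H]/N=[C:6](/C)[OH:5]`, in which C6 now bears the hydroxyl group through O5 where it bore C8.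

One level throughout, B3LYP-D3(BJ)/def2-SVP, geometries and harmonic frequencies included; 298.15 K, an ideal gas at 1 atm; in this class one molecule passes through the saddle point; each barrier is taken from the minimum at the reactant end of the path. To reach a free energy of activation the electronic barrier is corrected for zero-point energy, for thermal enthalpy and, through minus the temperature times its change, for entropy. This step's barrier: 77.4 kcal/mol in electronic energy, 74.2 kcal/mol in free energy; the correction is -3.2 kcal/mol. 325 of this class's steps give a median correction of -2.8 kcal/mol; their middle four fifths span -4.6 kcal/mol to -1.5 kcal/mol; the step told here lies inside that range. For a further step of the class: its electronic barrier less 2.8 kcal/mol, margin 1.8 kcal/mol: enough in at least four of five counted steps. 77.4 kcal/mol less 2.8 kcal/mol leaves 74.6 kcal/mol; computed: 74.2 kcal/mol; the gap, 0.4 kcal/mol, lies inside the margin.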